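`o1cc(cc1)-c1cn2c([c:6]([C:7](=[O:1])[N:5]3[CH2:3]C[C@@H](c4c(F)cccc4)[CH2:4]3)[n:2]c2c(c1)C(F)(F)F)Cl`

Look first at what flanks the bond C7-N5 in this molecule: `o1cc(cc1)-c1cn2c([c:6]([C:7](=[O:1])[N:5]3[CH2:3]C[C@@H](c4c(F)cccc4)[CH2:4]3)[n:2]c2c(c1)C(F)(F)F)Cl`. On the carbon side sit O1 and C6. C6 belongs to a five-membered aromatic ring fused to a six-membered one, and its ring neighbours are N2 and a carbon carrying chlorine. On the nitrogen side sit C3 and C4, the methylene carbons of a saturated five-membered ring. C4 is bonded to the ring carbon that carries a phenyl ring, with fluorine beside its point of attachment. Farther out, the six-membered ring of the fused system holds a furan ring and a trifluoromethyl group.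

What happens here is a rotation about the carbon-nitrogen bond of a tertiary amide. Everything below comes from one method. Structures and energies were produced by a neural network potential, OrbMol v2. The drawing leaves several things open, and you can put them as questions. Which ring carbon faces O1 at each end of the motion? What does N5 do along the way? Does the bond C7-C6 stay still? What does the passage cost?

Take the ring carbons first. At the outset C4 stands on the side of O1, and at the finish C3 does. The torsion O1-C7-N5-C3 goes from about -160° through 62° at the top to about 0°. The torsion angle O1-C7-N5-C4 runs from about -5° through -58° at the top to about -175°. At the top C4 and C3 straddle the carbonyl plane and lean toward O1.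

Turn now to N5. The angle sum at N5 reads about 330° at the top, against 355° at the outset and 360° at the finish. At the top C7-N5 reads 1.43 Å; it is 1.36 Å at the outset and 1.35 Å at the finish. C7-O1 moves from 1.22 Å at the outset to 1.20 Å at the top and to 1.22 Å at the finish.

And the bond on the other side of the carbonyl carbon? A turn about C7-C6 comes with the motion: the tilt about C7-C6, counted from flat, moves from about 35° through about 15° at the top to about 75°. At the top C7-C6 comes to 1.48 Å; it is 1.49 Å at the outset and 1.50 Å at the finish.

OrbMol v2 aims to copy ωB97M-V/def2-TZVPD. With that in hand, you can read the energies. Barriers start from the first minimum, in gas-phase electronic energy. Passing the top takes a 17.3 kcal/mol barrier. The barrier rests on a single starting conformer. The end lies 2.7 kcal/mol above the start. From the finish, you face a return barrier of 14.6 kcal/mol. Only one of the two ways over the top was computed.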